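`CC[N+:9](=[CH2:7])[O-:1].N#CC[CH:3]=[CH2:6]`

Two bonds have to be made here, C7-C3 and O1-C6, and none has to be cut outright. The partners are `CC[N+:9](=[CH2:7])[O-:1]` and `N#CC[CH:3]=[CH2:6]`, and the ring they give is `CC[N:9]1[CH2:7][C@@H:3](CC#N)[CH2:6][O:1]1`.

Reading the drawings: in the three-atom partner, C7 is a methylene carbon doubly bonded to N9, which carries an ethyl group and a formal positive charge, and O1 sits on N9 with the formal negative charge. In the other partner, C3 and C6 share the double bond. C6 is the unsubstituted methylene end. C3 carries the methylene group that leads to the cyano group. In the product the formal charges are gone. C7-N9 drops to a single bond, and C3-C6 drops to a single bond as well. The product ring has five members, running O1, N9, C7, C3, C6 and back to O1, so the cyanomethyl side chain ends up on the ring carbon next to C7, with a new stereocentre at C3. The reacting atoms form a ring of five atoms at the transition state, and the arrangement treated is the exo one.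

That leaves the questions a drawing cannot settle. How high is the climb? Where along the path does its top lie? Do the two new bonds come along side by side, or does one go ahead of the other? And how complete is the ring once the bond changes are done?

Some conventions are needed at this point. For the energies, what follows is electronic energy at B3LYP-D3(BJ)/def2-SVP in the gas phase wherever nothing else is named, with each barrier counted from the complex of the two partners. For the bonding, bond orders are Wiberg bond orders in the IAO basis and charges are IAO charges.

Start at the reactant end, and look at the two gaps that must close, carbon to carbon and oxygen to carbon. There, 4% into the stretch of the path in which the bonds change, the electronic energy at B3LYP-D3(BJ)/def2-SVP in the gas phase stands at 8.4 kcal/mol above the complex of the two partners; C7-C3 is 2.83 Å long (bond order 0.05), O1-C6 is 2.56 Å long (0.07).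

Next to look for is the top of the hill. In the calculation, the transition state lies at 53% of the stretch of the path in which the bonds change. The thing to check in the molecule at that spot is the pair of gaps again: 53% into the stretch of the path in which the bonds change, the electronic energy at B3LYP-D3(BJ)/def2-SVP in the gas phase stands at 18.1 kcal/mol above the complex of the two partners; C7-C3 is 2.18 Å long (bond order 0.40), O1-C6 is 2.09 Å long (0.37). On the matter of pairing, at the transition state, C7-C3 and O1-C6 are about equally far along. As for the course of the whole change, along the path the bonds change in one stage.

The height of the hill is the number a synthetic chemist asks about soonest. The path's own top corresponds to an 18.1 kcal/mol barrier in electronic energy above the complex of the two partners at B3LYP-D3(BJ)/def2-SVP in the gas phase. A second energy evaluation on the same geometries returns a 20.3 kcal/mol barrier in electronic energy above the complex of the two partners at ωB97M-V/def2-TZVP//B3LYP-D3(BJ)/def2-SVP in the gas phase.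

Past the top, what remains to inspect is the product end, where both gaps have become ring bonds and the question is what lengths and bond orders they show. At that end, 100% into the stretch of the path in which the bonds change, the electronic energy at B3LYP-D3(BJ)/def2-SVP in the gas phase stands at 13.4 kcal/mol below the complex of the two partners; C7-C3 is 1.61 Å long (bond order 0.94), O1-C6 is 1.56 Å long (0.89).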